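Which bonds form and which break? The first reaction is drawn as `C[C:9](N)([NH2:12])[CH:8](O)[CH:7](O)[CH2:1]O>>[H]/[N:12]=[C:9](\C)N.O/[CH:7]=[CH:8]\O.O[CH3:1]`. Here one bond forms, C1-H12, and three break: N12-H12, C9-C8 and C7-C1. The second reaction is drawn as `C[C@@:5](N)([O:4]O)[CH2:14][CH2:2]O>>C[C:5](N)=[CH2:14].O[O:4][CH2:2]O`. Here one bond forms, C2-O4, and two break: C14-C2 and C5-O4.

The reactant of the first reaction, `C[C:9](N)([NH2:12])[CH:8](O)[CH:7](O)[CH2:1]O`, is a chain of five carbons, counting the methyl group. C9 carries that methyl group, an unlabelled amino group and the amino group of N12, and it is joined to C8. Each of C8, C7 and C1 bears a hydroxyl group, and C1 is the methylene end of the chain. H12 is one of the hydrogens on N12. Between N12 and C1 the chain runs through C9, C8 and C7. Bonds to hydrogen sit on the methyl carbon, on C8, C7 and C1, on both nitrogens and on the hydroxyl oxygens.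

Reading the changes along the chain gives the product side. H12 leaves N12 and arrives at C1. C9-C8 breaks, and C9-N12 rises to a double bond. C7-C1 breaks, and C8-C7 rises to a double bond. C9 and N12 end in `[H]/[N:12]=[C:9](\C)N`, where C9 holds the methyl group, the amino group and the double bond to N12. C8 and C7 end in `O/[CH:7]=[CH:8]\O`, with a hydroxyl group on each carbon of the double bond. C1 ends in `[CH3:1]O`, methanol, where it keeps its hydroxyl group and holds the former H12. What is there at the end that was absent at the start is a pair of double bonds, one between carbon and nitrogen and one between two carbons, and a carbon atom, C1, with no bond to any carbon. Every other hydrogen stays on the atom that carries it in the drawing. H12, N12, C9, C8, C7 and C1 are the reacting atoms, and at the transition state they form a ring of six atoms.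

The reactant of the second reaction, `C[C@:5](N)([CH2:14][CH2:2]O)[O:4]O`, is a chain of four carbons, counting its methyl group. C5 carries that methyl group, an amino group and a hydroperoxy group attached through O4, and it is joined to C14. C14 is a methylene group linking C5 to C2, and C2 is a methylene end bearing a hydroxyl group. The drawing gives C5 a fixed configuration.

O4 leaves C5 and arrives at C2, and its bond to the outer oxygen of the hydroperoxy group is present on both sides. C14-C2 breaks, and C5-C14 rises to a double bond. C5 and C14 end in `[CH2:14]=[C:5](C)N`, where C5 holds the methyl group, the amino group and the double bond to C14. C2 and O4 end in `O[CH2:2][O:4]O`, where C2 holds the hydroxyl group and the hydroperoxy group. Every hydrogen stays on the atom that carries it in the drawing. C2, O4, C5 and C14 are the reacting atoms, and at the transition state they form a ring of four atoms.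

The two drawings share several features. Each reactant has a carbon bearing a methyl group and an amino group, and each has a hydroxyl group on a methylene end. In each reaction a carbon-carbon bond breaks, and the carbon that keeps the amino group ends in a double bond. The drawings part in other respects. The atom in transit is a hydrogen in the first reaction and an oxygen in the second. The first reaction breaks two carbon-carbon bonds, the second one. The first reactant has a pair of amino groups and three hydroxyl groups, and the second has one amino group, one hydroxyl group and a hydroperoxy group. In this pair, one or more of the bonds that form or break in the first reaction end at a hydrogen atom, in the second reaction none does; both start from one molecule and end as more than one; the two are paired because their electronic barriers lie within 5.0 kcal/mol, their heavy atoms within three, they share no molecule and are not of one class.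

The level is ωB97M-V/def2-TZVP on geometries from B3LYP-D3(BJ)/def2-SVP in the gas phase throughout; each barrier is counted from the minimum at the reactant end of the path. Temperature 298.15 K; zero-point and thermal terms from a frequency calculation at B3LYP-D3(BJ)/def2-SVP.

For the first reaction, in kcal/mol: 99.7 in electronic energy, 94.2 with zero-point energy, 94.7 as an enthalpy, 92.9 as a free energy (harmonic, 1 atm), 93.4 as a free energy (low modes after Grimme, 1 M).

The barrier of the second reaction, kind by kind, in kcal/mol: 96.3 (electronic energy), 92.6 (with zero-point energy), 93.1 (enthalpy), 91.7 (free energy, harmonic, 1 atm), 92.1 (free energy, low modes after Grimme, 1 M).

From 1 atm to 1 M neither free-energy barrier moves: in each reaction one species becomes one saddle point. What is left of the last step once the standard state is set aside, +0.5 in the first reaction and +0.4 kcal/mol in the second, is the low modes' treatment after Grimme.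

In electronic energy the first reaction's barrier is the higher by 3.4 kcal/mol, in free energy (low modes after Grimme, 1 M) by 1.3 kcal/mol: the gap has shrunk by 2.1 kcal/mol. Zero-point energy changes the first reaction's barrier less the second's by -1.8, the step to enthalpy by 0.0, the step to free energy by -0.4 and the last step by +0.1 kcal/mol; a plus raises the first reaction's barrier against the second's. Of the four steps zero-point energy moves the gap most; in 81 of every 100 pairs of this kind (a hydrogen at the changing bonds in one reaction alone; both from one molecule to more than one) chosen as this one is, computed alike, in which one step leads at all, the same step leads. Adding zero-point energy moves the first reaction's barrier by -5.5 and the second reaction's by -3.7 kcal/mol: the first reaction's step is the lower.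

N12-H12 sits in an amino group on C9, the carbon that also carries the methyl group. Before anything changes the first reaction has fourteen bonds to hydrogen as drawn, the second eleven. The first reaction has fourteen modes above 2,500 cm-1 in the reactant and thirteen at the saddle point; the second has eleven and eleven; in both the first count equals the number of bonds to hydrogen atoms; in the first reaction one bond to hydrogen breaks, N12-H12, and one such mode is missing at the saddle point; in the second reaction none breaks and none is missing. The first reaction's zero-point step has -4.8 from the modes above 2,500 cm-1 and -0.7 kcal/mol from all other modes together, the second's +0.6 and -4.3 kcal/mol: the part of the modes above 2,500 cm-1 is the lower in the first reaction. The zero-point step is the lower where a hydrogen is among the atoms whose bonds form or break, as in 82 of 100 pairs of this kind; here every pair of the kind is counted, whichever step leads, and only the two zero-point steps are compared. Stretches of bonds to hydrogen make up the modes above 2,500 cm-1; the first reaction's saddle point has one such stretch fewer than the reactant, that of the bond to hydrogen that breaks, and that stretch's zero-point energy comes off the barrier; all other modes together close again 3.6 kcal/mol of the gap of 5.4 kcal/mol that the modes above 2,500 cm-1 put between the two zero-point steps.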